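`COC(OC)[C:3]#[N+:4][N-:2][C:10](C)=[C:9](C)[CH3:1]`

What sits at the atoms that react? The nitrile carbon C3 carries a dimethoxymethyl group. The methyl carbon C1 stands on C9, which holds a second methyl group, and C10 carries a methyl group of its own. The step as drawn is `COC(OC)[C:3]#[N+:4][N-:2][C:10](C)=[C:9](C)[CH3:1]>>COC(OC)/[CH:3]=[N:4]/[N:2]=[C:10](/C)[C:9](C)=[CH2:1]`.

The step drawn here, read from left to right, is a [1,6] shift of hydrogen from a methyl group, cis to the dipole on the far carbon of the vinyl group, to the nitrile carbon of an N-vinyl nitrile imine, giving an azine.

This shift is one of two rival steps of this nitrile imine, and this calculation does not show it to beat the other, ring closure to a 4H-pyrazole.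

What is each molecule? On the left stands the nitrile imine, with a formal positive charge on N4 and a formal negative charge on N2. On the right stands the azine, which bears no formal charge. Counted along the chain, C1, C9, C10, N2, N4 and C3 make six atoms, with C1 and C3 at its two ends.

Which bonds to hydrogen change? H1-C1 breaks, and H1-C3 is the new bond. C1, a methyl carbon on the left, is a terminal methylene carbon on the right.

What becomes of the bonds along the chain? N4-C3, drawn triple on the left, drops to a double bond. C10-N2 rises to a double bond. C9-C10, drawn double on the left, drops to a single bond, and C1-C9 rises to a double bond.

The geometries, the harmonic frequencies and the energies all come from one level, B3LYP-D3(BJ)/def2-SVP in the gas phase; throughout this class one molecule becomes another; the two reaction energies told here are taken between the reactant and the product, each at its lowest located minimum, as the product side's energy less the reactant side's; each species counts as an ideal gas at 1 atm, 298.15 K; what is called the entropy term is minus the temperature times the change of entropy: plus where entropy is lost, minus where it is gained.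

This step's reaction energy: -23.2 kcal/mol in electronic energy, -21.8 kcal/mol in free energy; the correction is +1.4 kcal/mol.

+1.2 kcal/mol is the entropy term by itself: with the count of molecules unchanged, translation carries over and rotation nearly so; zero-point energy and thermal enthalpy make up the other +0.2 kcal/mol of the correction.

Leaving the class aside and counting all 17,607 computed steps in which one molecule becomes another, none larger than 26 non-hydrogen atoms, +0.1 kcal/mol is the median correction, and from -1.6 kcal/mol to +3.1 kcal/mol lie four in five; without a class to go by, the rule by the count of molecules gives the estimate: the electronic reaction energy itself, with a margin of 3.0 kcal/mol.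

Within the class, over 99 counted steps, the correction has its median at +1.4 kcal/mol; +0.6 kcal/mol to +2.5 kcal/mol holds four of five; the step told here stands inside that range.

Knowing the class sharpens the estimate: add 1.4 kcal/mol to the electronic reaction energy of a further step to reach the one in free energy, margin 1.1 kcal/mol, and at least four in five of the counted corrections lie that near the median; the two margins come from how far the corrections scatter; the error of the level itself is in neither; the class's margin, 1.1 kcal/mol, is more than half of its median correction's 1.4 kcal/mol: the class's rule tells the sign of the correction rather than its size.

Worked on this step, the rule by the count of molecules keeps -23.2 kcal/mol; the calculation has -21.8 kcal/mol; the two lie 1.4 kcal/mol apart, inside the count's margin of 3.0 kcal/mol.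

The class's rule on this step: -23.2 kcal/mol plus 1.4 kcal/mol gives -21.8 kcal/mol, which is the computed value to the tenth; the nearer estimate is the class's. With the geometries unchanged, a better level, ωB97M-V/def2-TZVP, gives this step an electronic reaction energy of -30.4 kcal/mol.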